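`[CH3:1][OH:5].c1ccc(/[N:9]=[CH:8]/c2ccco2)cc1`

H1-C8 and H5-N9 have to be made, and H1-C1 and O5-H5 have to be broken, in this reaction: `[CH3:1][OH:5].c1ccc(/[N:9]=[CH:8]/c2ccco2)cc1>>[CH2:1]=[O:5].c1ccc([NH:9][CH2:8]c2ccco2)cc1`. The step drawn here, read from left to right, is an uncatalysed transfer of two hydrogens from an alcohol to an imine.

The alcohol is methanol, `[CH3:1][OH:5]`. Its carbon C1 carries three hydrogens, of which H1 is the one that leaves, and its oxygen O5 carries the hydroxyl hydrogen H5. The imine is `[CH:8](=[N:9]\c1ccccc1)/c1ccco1`. Its carbon C8 carries one hydrogen and a furan ring, a five-membered ring of four carbons and one oxygen, attached through the ring carbon next to that oxygen. Its nitrogen N9 carries a phenyl ring of six carbons and bears no hydrogen. The double bond C8-N9 joins these two halves of the imine, and it is the one multiple bond drawn outside the rings.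

The two hydrogens travel to different atoms. H1 passes from carbon to carbon, from C1 to C8, while H5 passes from oxygen to nitrogen, from O5 to N9. In the alcohol the two atoms that give up hydrogen, C1 and O5, are bonded to each other, and in the imine the two atoms that take up hydrogen, C8 and N9, are bonded to each other. C1-O5 rises to a double bond, and C8-N9 drops to a single bond. Neither the furan ring nor the phenyl ring has a bond on the list of changes.

One product is formaldehyde, `[CH2:1]=[O:5]`, where C1 retains its two remaining hydrogens and O5 is bonded to C1 alone. The other is the amine `c1ccc([NH:9][CH2:8]c2ccco2)cc1`: C8 now bears two hydrogens, the furan ring and N9, and N9 bears the former H5, C8 and the phenyl ring.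

Electronic energies in the gas phase, barriers from the separated molecules; both levels on geometries from B3LYP-D3(BJ)/def2-SVP. At B3LYP-D3(BJ)/def2-SVP this step's barrier is 20.1 kcal/mol, at ωB97M-V/def2-TZVP 30.4 kcal/mol: a move by +10.3 kcal/mol. That move has a median of +10.6 kcal/mol in its class (50 steps computed alike) and runs from +10.3 kcal/mol to +12.3 kcal/mol in eight of ten: this step lies at the lower edge of that span. For a next step of this class computed alike: add the class's median to the barrier at B3LYP-D3(BJ)/def2-SVP and allow for 1.7 kcal/mol: in eight of ten or more of these steps the sum lay that near the barrier at ωB97M-V/def2-TZVP. For this step the sum is 30.7 kcal/mol and the barrier at ωB97M-V/def2-TZVP 30.4 kcal/mol: 0.3 kcal/mol apart, within the allowance; without the median added the miss is 10.3 kcal/mol; this step is one of the 50 steps counted.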